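Start with the groups around the labelled atoms in `Oc1cc(c2c(c1)[C@@H]1[C@H]([C@@H]2c2ccc(cc2)O)c2c([C@H]1c1ccc(C)cc1)c([c:2]c(c2)O)OC[CH:6]=[CH2:9])O>>c12cc(O)cc(O)c1[C@@H](c1ccc(cc1)O)[C@H]1[C@@H]2[C@H](c2ccc(C)cc2)c2c3OC[C@H:6]([c:2]3c(cc12)O)[CH2:9]`.

C2 is a ring carbon of the central arene and carries the open valence. One of its ring neighbours bears a hydroxyl group; the other bears the ether oxygen of the allyl group. Beyond that oxygen-bearing carbon, a saturated carbon of the fused skeleton carries a tolyl group. In the allyl group, a methylene joins the oxygen to C6, the inner alkene carbon, and C9 is the terminal methylene.

Which bonds have to change? The drawn product pairs C2 with C6, the inner carbon, and C6-C2 forms. C9-C6 becomes single, and C9 carries the open valence in the product. The new ring runs through C2, the oxygen-bearing ring carbon, the oxygen, the methylene and C6. As drawn, the step is a closure of a five-membered ring by an aryl radical onto an allyl group.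

What do the two bonds look like at the saddle point? The alkene of the reactant shows C9-C6 measuring 1.32 Å at the start of the path. The transition state has a C6-C2 separation of 2.34 Å at the transition state, beside C9-C6 at 1.34 Å at the transition state.

And in the product? There the new ring shows C6-C2 at 1.51 Å at the path's end, with a C9-C6 length of 1.48 Å at the product end of the path.

How high is the barrier to this closure? For the energies, gas-phase free energy (1 atm, 298 K, Grimme's treatment of low modes) is meant, counted from the minimum on the reactant side. The energies and geometries were taken from a neural network potential, OrbMol v2. The ring closure has a barrier of 2.8 kcal/mol. A single starting conformer lies behind the barrier.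

Where does the step finish? The closure comes out with a -33.8 kcal/mol reaction energy, between the minima at either end. The potential approximates ωB97M-V/def2-TZVPD.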